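Two groups sit next to the reacting atoms of this step, a phenyl group and a benzene ring bearing a cyano group: `N#Cc1ccc(-[n:1]2[n:2][n:6][c:5](-c3ccccc3)[n:4]2)cc1>>N#Cc1ccc([N-:1][N+:4]#[C:5]c2ccccc2)cc1.[N:2]#[N:6]`. The step drawn here, read from left to right, is a loss of dinitrogen from a 2,5-disubstituted tetrazole to a nitrile imine.

Where does each group stand in the reactant? The central ring has five atoms as drawn, four nitrogens and one carbon. N1 bears the benzene ring, and the cyano group stands para to N1 on that ring. C5 bears the phenyl group. N2, N4 and N6 carry no substituent.

How are the ring atoms linked? Going round from N1, the sequence runs N2, N6, C5, N4 and back to N1. So N2 and N6 stand side by side between N1 and C5, while N4 alone bridges C5 and N1 on the other side.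

Which bonds are lost? Two bonds break, N1-N2 and C5-N6. These are the two ring bonds that tie the pair N2 and N6 to the remaining ring atoms, and that pair leaves as a separate molecule. As drawn, no new bond forms between atoms that were apart in the reactant.

What is new in the products? N2-N6 is the triple bond of dinitrogen. The ring is gone from the other product, where N1, N4 and C5 now make an open chain between the two groups. C5-N4 is drawn as a triple bond there. N4 bears a positive formal charge and N1 a negative one, and N1 and C5 still bear the groups they bore in the reactant.

Barriers from the reactant at its lowest located minimum, in electronic energy, in the gas phase, on geometries optimised at B3LYP-D3(BJ)/def2-SVP. Between B3LYP-D3(BJ)/def2-SVP and ωB97M-V/def2-TZVP this step's barrier moves by +8.4 kcal/mol: from 36.3 kcal/mol to 44.7 kcal/mol. For that change the class's median is +7.9 kcal/mol over 125 steps computed alike; eight of ten lie between +6.8 kcal/mol and +9.0 kcal/mol; this step lies inside that span. For a next step of this class computed alike: add the class's median to the barrier at B3LYP-D3(BJ)/def2-SVP and allow for 1.1 kcal/mol: so near the sum came to the barrier at ωB97M-V/def2-TZVP in eight of ten or more of these steps. Tried on this step: 44.2 kcal/mol expected, 44.7 kcal/mol found at ωB97M-V/def2-TZVP: off by 0.5 kcal/mol, inside the allowance.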